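The bonds to be made and broken are read from the reaction as drawn: `FC(F)(F)c1ccc(/[CH:6]=[S+:8]/[O-:1])cc1.C[C:9]#[C:5]Br>>C[C:9]1=[C:5](Br)[C@@H:6](c2ccc(C(F)(F)F)cc2)[S:8][O:1]1`. As drawn, from left to right, this step is a 1,3-dipolar cycloaddition of a sulfine (a thiocarbonyl oxide) to an alkyne.

Two bonds have to be made, C6-C5 and O1-C9, and the drawing shows none broken outright: C6-S8 drops to a single bond, and the triple bond C5-C9 becomes a double bond. The sulfine is neutral overall, with a formal positive charge on S8 and a formal negative charge on O1. S8 stands between the two other reacting atoms of this molecule, doubly bonded to C6 and singly bonded to O1. C6 carries one hydrogen and a benzene ring, and that ring bears a trifluoromethyl group para to C6. As drawn, the benzene ring and O1 lie on opposite sides of the C6-S8 double bond. In the alkyne, C9 carries a methyl group and C5 a bromine atom. The two ends of the triple bond are different, so the drawn product records one pairing of the ends: C6 is joined to the bromine-bearing C5, and O1 to the methyl-bearing C9.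

New in the product is a five-membered ring of O1, C9, C5, C6 and S8, with a carbon-carbon double bond between C9 and C5, and the formal charges are gone. C6 is now a stereocentre, bearing hydrogen, the benzene ring, S8 and C5, and the product is drawn as one enantiomer.

Both barriers are electronic energies in the gas phase, counted from the separated molecules, on geometries from B3LYP-D3(BJ)/def2-SVP. At M06-2X/def2-TZVP this step's barrier is 19.6 kcal/mol, at ωB97M-V/def2-TZVP 17.9 kcal/mol: a move by -1.7 kcal/mol. Among the 511 steps of its class computed alike the median move is -0.5 kcal/mol; between -1.1 kcal/mol and +0.2 kcal/mol lie eight of ten: this step lies under the lower end of that span. Between M06-2X/def2-TZVP and ωB97M-V/def2-TZVP the class's median move is small, -0.5 kcal/mol: on a next step of this class computed alike it is the allowance that counts: 0.7 kcal/mol around the barrier at M06-2X/def2-TZVP with the median added, as in eight of ten or more of these steps. Held against this step: the sum, 19.1 kcal/mol, lies 1.2 kcal/mol from the barrier at ωB97M-V/def2-TZVP, 17.9 kcal/mol: outside the allowance.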